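The reacting atoms of both partners can be read directly from the drawings. In `Cl[C:6]#[N+:4][O-:1]` the carbon C6 bears a chlorine atom and is joined by a triple bond to N4, which carries a formal positive charge. N4 also holds the terminal atom O1, which carries a formal negative charge. In `C[C:8](c1ncco1)=[S:3]` the carbon C8 bears a methyl group and a five-membered ring containing one oxygen and one nitrogen atom, and C8 is joined by a double bond to the terminal atom S3. The ring on C8 has no labelled atom.

The structure drawn on the other side is `C[C@:8]1(c2ncco2)[O:1][N:4]=[C:6](Cl)[S:3]1`. It contains a new five-membered ring made up of O1, N4, C6, S3 and C8. Three of these atoms come from one partner and two from the other. C6 still bears its chlorine atom and is now joined to N4 by a double bond, and no formal charge remains in the drawing. C8 now has four different attachments: the methyl group, the oxygen-and-nitrogen ring, O1 and S3, and the drawing marks it as a stereocentre. Two bonds form, C6-S3 and O1-C8. S3-C8 drops to a single bond.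

The step drawn here, read from left to right, is a 1,3-dipolar cycloaddition of a nitrile oxide to a thiocarbonyl group.

Three matters remain open from the drawings alone: the place of the transition state on the path, the progress of the bond changes there, and the order in which the two new bonds change. Throughout, the level is B3LYP-D3(BJ)/def2-SVP in the gas phase and the energies are given in electronic energy, unless something else is named; a barrier is counted from the complex of the two partners. Likewise, bond orders are Wiberg bond orders in the IAO basis.

Where does the transition state lie? The transition state lies at 24% of the stretch of the path in which the bonds change.

The atoms to look at next are S3 and C6 on the one hand, and O1 and C8 on the other. At 25% of the stretch of the path in which the bonds change the electronic energy at B3LYP-D3(BJ)/def2-SVP in the gas phase is 4.5 kcal/mol above the complex of the two partners, with C6-S3 at 2.46 Å (bond order 0.25), O1-C8 at 2.56 Å (0.13).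

The saddle point comes with a barrier of 4.5 kcal/mol in electronic energy above the complex of the two partners at B3LYP-D3(BJ)/def2-SVP in the gas phase. Beside it stands a barrier of 7.2 kcal/mol in electronic energy above the complex of the two partners at ωB97M-V/def2-TZVP//B3LYP-D3(BJ)/def2-SVP in the gas phase.

How far have the bond changes come at that transition state? Judged by how far the bond changes have come at the transition state, 18% on average (under 40% early, over 60% late), the transition state is early; the per cent of the stretch says where it lies on the way, which is another measure.

Do C6-S3 and O1-C8 change together, or one after the other? Along the path O1-C8 lags behind C6-S3. C6-S3 is half changed at 43% of the stretch of the path in which the bonds change, and O1-C8 is half changed at 65% of that stretch. Along the path the bonds change in one stage.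

The bond to look at now is C6-S3, with O1-C8 beside it. At 97% of the stretch of the path in which the bonds change the electronic energy at B3LYP-D3(BJ)/def2-SVP in the gas phase is 30.5 kcal/mol below the complex of the two partners, with C6-S3 at 1.81 Å (bond order 0.99), O1-C8 at 1.56 Å (0.83). At 97% of that stretch the path is not yet at its end: the energy there lies 5.2 kcal/mol above the minimum at the product end of the path. The calculation gives a -35.7 kcal/mol reaction energy in electronic energy between the minima at the two ends of the path at B3LYP-D3(BJ)/def2-SVP in the gas phase. For steps of this kind the more reliable ωB97M-V/def2-TZVP puts the reaction energy about 10 kcal/mol lower than B3LYP-D3(BJ)/def2-SVP does, which would make it about -46 kcal/mol for this step.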